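`C/[N+:6]([O-:1])=[CH:3]/c1cccc(Cl)c1.c1coc([C:2]#[CH:9])c1`

How high is the barrier of this step, and how far does the number depend on the level of theory?

Let us begin with the two molecules as drawn. In the first, C3 carries a hydrogen and a chlorophenyl ring and is double-bonded to N6. N6 bears a methyl group and O1, with a formal positive charge on N6 and a formal negative charge on O1. In the second, the triple bond runs between C2, which carries a furan ring, and C9, which carries a hydrogen. The reaction is `C/[N+:6]([O-:1])=[CH:3]/c1cccc(Cl)c1.c1coc([C:2]#[CH:9])c1>>C[N:6]1[O:1][C:2](c2ccco2)=[CH:9][C@@H:3]1c1cccc(Cl)c1`.

As drawn, from left to right, this step is a 1,3-dipolar cycloaddition of a nitrone to an alkyne.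

Now compare the two sides. Two bonds form, C3-C9 and O1-C2, and a five-membered ring closes through C3, N6, O1, C2 and C9. C3-N6 drops to a single bond, and C9-C2 drops to a double bond. At the saddle point, the reacting atoms form a ring of five atoms. The saddle point and the minima on both sides were optimised at B3LYP-D3(BJ)/def2-SVP, and every other level here is a single point on those geometries.

Two questions are open. How high is the barrier at each level? And how far does each value lie from the value at the geometry's own level?

Here the level is B3LYP-D3(BJ)/def2-SVP in the gas phase, energies are told in electronic energy and a barrier is measured from the separated molecules, save where something else is named. On that footing, the calculation finds a 10.8 kcal/mol barrier in electronic energy above the separated molecules at B3LYP-D3(BJ)/def2-SVP in the gas phase. With the dispersion term removed and the basis set kept, the step has an 18.8 kcal/mol barrier in electronic energy above the separated molecules at B3LYP/def2-SVP//B3LYP-D3(BJ)/def2-SVP in the gas phase. Keeping the dispersion term and changing the basis set gives a 9.8 kcal/mol barrier in electronic energy above the separated molecules at B3LYP-D3(BJ)/6-31G(d)//B3LYP-D3(BJ)/def2-SVP in the gas phase. The next single point yields a 15.0 kcal/mol barrier in electronic energy above the separated molecules at ωB97M-V/def2-TZVP//B3LYP-D3(BJ)/def2-SVP in the gas phase. The last one yields a 17.6 kcal/mol barrier in electronic energy above the separated molecules at ωB97X-D/def2-TZVP//B3LYP-D3(BJ)/def2-SVP in the gas phase.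

What about the two ends of the path? Between the two sides, the calculation places a reaction energy of -45.6 kcal/mol in electronic energy between the separate, relaxed molecules of the two sides at B3LYP-D3(BJ)/def2-SVP in the gas phase. The same single points, taken in the same order, start with a reaction energy of -39.1 kcal/mol in electronic energy between the separate, relaxed molecules of the two sides at B3LYP/def2-SVP//B3LYP-D3(BJ)/def2-SVP in the gas phase and a reaction energy of -46.9 kcal/mol in electronic energy between the separate, relaxed molecules of the two sides at B3LYP-D3(BJ)/6-31G(d)//B3LYP-D3(BJ)/def2-SVP in the gas phase. They close with a reaction energy of -48.6 kcal/mol in electronic energy between the separate, relaxed molecules of the two sides at ωB97M-V/def2-TZVP//B3LYP-D3(BJ)/def2-SVP in the gas phase and a reaction energy of -45.8 kcal/mol in electronic energy between the separate, relaxed molecules of the two sides at ωB97X-D/def2-TZVP//B3LYP-D3(BJ)/def2-SVP in the gas phase.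

Back to the barrier, and to the second question. The dispersion term comes up again here: at B3LYP-D3(BJ)/def2-SVP, in electronic energy, the D3(BJ) dispersion term lowers the barrier, counted from the separated molecules, by 8.0 kcal/mol. For the basis set, in electronic energy in the gas phase, the change from B3LYP-D3(BJ)/def2-SVP to B3LYP-D3(BJ)/6-31G(d)//B3LYP-D3(BJ)/def2-SVP moves the barrier, counted from the separated molecules, by 1.0 kcal/mol: the two values count as about the same. Next, in electronic energy in the gas phase, the change from B3LYP-D3(BJ)/def2-SVP to ωB97M-V/def2-TZVP//B3LYP-D3(BJ)/def2-SVP raises the barrier, counted from the separated molecules, by 4.2 kcal/mol. Finally, in electronic energy in the gas phase, the change from B3LYP-D3(BJ)/def2-SVP to ωB97X-D/def2-TZVP//B3LYP-D3(BJ)/def2-SVP raises the barrier, counted from the separated molecules, by 6.8 kcal/mol.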